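`CN(C)[C:9](=[CH2:6])[O:2][CH2:5]/[CH:4]=[CH:3]/Cl`

Notes to self on this rearrangement. One bond has to be made, C6-C3, and one has to be broken, O2-C5. The starting material is `CN(C)[C:9](=[CH2:6])[O:2][CH2:5]/[CH:4]=[CH:3]/Cl` and what comes out is `CN(C)[C:9]([CH2:6][C@H:3](Cl)[CH:4]=[CH2:5])=[O:2]`.

Reading the labels off the drawing: C9 carries the dimethylamino group, is double-bonded to the methylene C6 and single-bonded to O2. O2 is tied to the methylene C5, C5 to C4, and C4 is double-bonded to C3, which bears the chlorine. So the chain runs C6, C9, O2, C5, C4, C3, and joining the two ends closes a loop. In the calculation the reacting atoms form a ring of six atoms at the transition state, in a chair shape.

The other four bonds of that loop shift along with the two above. C9-O2 rises to a double bond, which gives the amide carbonyl of the product. C5-C4 rises to a double bond, which gives the terminal vinyl group. C6-C9 drops to a single bond. C4-C3 drops to a single bond, and C3 ends up as a stereocentre holding chlorine, hydrogen, C6 and C4.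

Questions I want answered along the way. How many stages does the path have? Where on the path does the transition state lie? How high is the barrier? And where does each of the two bonds, C6-C3 and O2-C5, reach the midpoint of its change?

Conventions to fix, so I do not mix things up when I reread this: charges are IAO charges and bond orders are Wiberg bond orders in the IAO basis. Also, unless something else is named, an energy here is an electronic energy at B3LYP-D3(BJ)/def2-SVP in the gas phase, and a barrier is counted from the minimum at the reactant end of the path.

On the overall shape of the profile, the path has a single stage.

Now walk from the reactant end. The things to look at are the gap between C6 and C3 and the stretch of the bond from O2 to C5. 25% into the stretch of the path in which the bonds change, the electronic energy at B3LYP-D3(BJ)/def2-SVP in the gas phase stands at 16.7 kcal/mol above the minimum at the reactant end of the path; C6-C3 is 2.45 Å long (bond order 0.18), O2-C5 is 1.71 Å long (0.67).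

Next thing to locate is the top. Here the transition state comes at 37% of the stretch of the path in which the bonds change, and judged by how far the bond changes have come, the transition state is early. At that spot the geometry is worth writing down in full: 37% into the stretch of the path in which the bonds change, the electronic energy at B3LYP-D3(BJ)/def2-SVP in the gas phase stands at 19.3 kcal/mol above the minimum at the reactant end of the path; C6-C3 is 2.35 Å long (bond order 0.31), O2-C5 is 1.85 Å long (0.48).

For the height, the path's own top corresponds to a barrier of 19.3 kcal/mol in electronic energy above the minimum at the reactant end of the path at B3LYP-D3(BJ)/def2-SVP in the gas phase. A single-point energy on the same geometries yields a barrier of 24.9 kcal/mol in electronic energy above the minimum at the reactant end of the path at ωB97M-V/def2-TZVP//B3LYP-D3(BJ)/def2-SVP in the gas phase.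

Then the midpoint question for the two bonds. For the one being broken, O2-C5 reaches half of its change at 39% of the stretch of the path in which the bonds change. For the one being made, C6-C3 reaches half of its change at 51% of that stretch.

Last stop is on the product side of the top. Look again at the same two distances and their bond orders, and at where the energy stands. 75% into the stretch of the path in which the bonds change, the electronic energy at B3LYP-D3(BJ)/def2-SVP in the gas phase stands at 1.8 kcal/mol above the minimum at the reactant end of the path; C6-C3 is 1.93 Å long (bond order 0.77), O2-C5 is 2.20 Å long (0.11).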